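Study notes, for my own later use, so I go slowly. Start at the reactant end, where every bond is still as drawn: `CO[C:7](=[O:8])[CH-:4][N+:1]#[C:3]C#N`. Reading along the chain: a methoxy group sits on C7, C7 is double-bonded to O8, and C7 is also bonded to C4. C4 has one hydrogen and the formal negative charge. C4 is bonded to N1, which has the formal positive charge, and N1 is triple-bonded to C3. C3 carries the cyano group. Now the other side: `CO[c:7]1[o:8][c:3](C#N)[n:1][cH:4]1`. The drawing there has a five-membered ring made of three carbons, one nitrogen and one oxygen, with the methoxy group, the cyano group and one hydrogen on it. As drawn, from left to right, this step is a ring closure of a C-acyl nitrile ylide to an oxazole.

Set the two drawings side by side and mark what differs. C3-O8 forms, and that is the new bond that closes the ring. The drawings show no bond that breaks outright. C7-O8 drops to a single bond. C4-C7 rises to a double bond. C3-N1 is triple on the left and a ring bond on the right. The formal charges on C4 and N1 are gone on the right. Three things to pin down: where the transition state lies, how high it is, and how far C3-O8 has come there.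

Bookkeeping: the charges are IAO charges and the bond orders are of Wiberg's kind, in the IAO basis. Likewise, what follows is electronic energy at B3LYP-D3(BJ)/def2-SVP in the gas phase, with each barrier counted from the minimum at the reactant end of the path, wherever nothing else is named.

On to the path itself. The path runs in one stage. The atoms to watch are C3 and O8. 24% into the stretch of the path in which the bonds change, the electronic energy at B3LYP-D3(BJ)/def2-SVP in the gas phase stands at 6.7 kcal/mol above the minimum at the reactant end of the path; C3-O8 is 2.39 Å long (bond order 0.15). Where does the transition state lie? 35% of the stretch of the path in which the bonds change lies before the transition state. And what do C3 and O8 look like at that place? 35% into the stretch of the path in which the bonds change, the electronic energy at B3LYP-D3(BJ)/def2-SVP in the gas phase stands at 6.9 kcal/mol above the minimum at the reactant end of the path; C3-O8 is 2.27 Å long (bond order 0.21). How high is the climb to it? The path's own figure is a barrier of 6.9 kcal/mol in electronic energy above the minimum at the reactant end of the path at B3LYP-D3(BJ)/def2-SVP in the gas phase. Beside it stands a barrier of 5.4 kcal/mol in electronic energy above the minimum at the reactant end of the path at ωB97M-V/def2-TZVP//B3LYP-D3(BJ)/def2-SVP in the gas phase. How far has C3-O8 come at the transition state? Early or late is judged here by the bond order: the forming bond has come 18% of its way at the transition state (early under 40%, late over 60%), which makes it early; the place on the way, in per cent of the stretch, is a second measure. Where along the stretch does C3-O8 reach the middle of its change? C3-O8 is half changed at 65% of the stretch of the path in which the bonds change.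

Now C3 and O8 once more. 96% into the stretch of the path in which the bonds change, the electronic energy at B3LYP-D3(BJ)/def2-SVP in the gas phase stands at 15.7 kcal/mol below the minimum at the reactant end of the path; C3-O8 is 1.50 Å long (bond order 0.92). At 96% of that stretch the path is not yet at its end: the energy there lies 7.1 kcal/mol above the minimum at the product end of the path. The calculation gives a reaction energy of -22.8 kcal/mol in electronic energy between the minima at the two ends of the path at B3LYP-D3(BJ)/def2-SVP in the gas phase. This step's reaction energy is better taken from ωB97M-V/def2-TZVP, which on the same geometries gives -32.8 kcal/mol.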